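`c1nc(N[C@@H]2C(=O)[N:2]([C@@H:1]3[C@H:3]([NH:9]C(C)=O)[CH2:6][C@@H:4]([CH2:5][CH2:7]3)[NH2:8])CC2)c2c(n1)ccc(c2)C(F)(F)F`

The groups beside the moving ring are an acetamide on C3 through N9, a free amine on C4 through N8, and on C1 a lactam joined through N2, whose own ring carries an amino link to a quinazoline with a trifluoromethyl group. Here is the drawing:

`c1nc(N[C@@H]2C(=O)[N:2]([C@@H:1]3[C@H:3]([NH:9]C(C)=O)[CH2:6][C@@H:4]([CH2:5][CH2:7]3)[NH2:8])CC2)c2c(n1)ccc(c2)C(F)(F)F`

The part that moves is the carbon ring C3-C6-C4-C5-C7-C1, and the lactam and the quinazoline ride along on it. The step is a cyclohexane ring passing out of its chair. The chair is the one in which N9 on C3 is axial, N8 on C4 is axial and N2 on C1 is equatorial. The path starts from this chair, which need not be the lower one. Coordinates and energies stem from OrbMol v2, which is a neural network potential.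

The forecaster, looking only at the drawing, saw a strained start: N9 on C3 and N8 on C4 lay cis and both axial, with C6 linking their carbons, which put the acetamide and the free amine face to face across the ring. In the gas phase that contact did not seem purely repulsive to the forecaster, who pictured the amide hydrogen on N9 donating to the lone pair of N8, or an amine hydrogen reaching the acetyl oxygen, and who read the start as a strained chair partly repaid by a hydrogen bond. The lactam on C1, equatorial and gauche to the axial N9, seemed placed for its carbonyl to touch the amide hydrogen as well. The forecaster took the unsubstituted ring as a yardstick and reasoned that leaving the chair would splay the axial groups apart and relieve the diaxial strain, which ought to lower both the barrier and the end relative to that parent. Part of that gain looked lost if the hydrogen bond stretched, though a twist-boat could flex to keep a contact between nitrogen and hydrogen or form a new one with the lactam oxygen. The large group on C1 was expected to drift toward a pseudo-equatorial place, at some torsional cost from crowding against the acetamide, eased by rotation of the lactam. The forecast came to a barrier slightly below the parent value and a twist-boat only modestly above the start, somewhat nearer the start than in the parent ring.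

On to what the calculation found. A chair stands at the start and a twist-boat at the end. Counting starts at the first minimum, in gas-phase electronic energy. The path climbs to a saddle point 11.2 kcal/mol above the start. The path was traced from a single initial conformer. The end lies 5.0 kcal/mol above the start. The twist-boat sits behind 6.2 kcal/mol for the reverse step. At the saddle point the ring's puckering amplitude comes to 0.54 Å; it is 0.57 Å in the chair and 0.75 Å in the twist-boat. The potential was trained to match ωB97M-V in def2-TZVPD. For the barrier the forecast came to 9.5 kcal/mol, 1.7 kcal/mol too low. On the end minus the start the forecaster offered 3.8 kcal/mol, which is 1.2 kcal/mol too low. Other ways out of this chair, and the other chair, were not computed.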